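In the step `C/[C:3](=[CH:1]/[CH:6]=[N:9]/C(F)(F)F)[O:7][SiH:2](C)C>>C[C:3](/[CH:1]=[CH:6]\[N:9](C(F)(F)F)[SiH:2](C)C)=[O:7]`, which bonds change, what is the barrier in each of two calculations on one set of geometries, and what allowance does its class give for a next step?

In the reactant, the silicon atom Si2 carries one hydrogen and two methyl groups and is bonded to O7. O7 stands on C3, which also bears a methyl group and is double-bonded to C1. C1 and C6 each carry one hydrogen and are joined by a single bond. C6 is double-bonded to N9, and N9 bears a trifluoromethyl group. Five atoms, O7, C3, C1, C6 and N9, lie in one open chain from the oxygen to the nitrogen.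

The step drawn here, read from left to right, is a 1,5-shift of a silyl group from oxygen to nitrogen.

The N9-Si2 bond forms and the O7-Si2 bond breaks in the same step. C3-O7 rises to a double bond and C1-C3 drops to a single bond. C6-C1 rises to a double bond and N9-C6 drops to a single bond. N9 now bears the silyl group beside the trifluoromethyl group, and C3 is the carbonyl carbon of a methyl ketone.

The geometries come from B3LYP-D3(BJ)/def2-SVP; the barriers, electronic energies in the gas phase, count from the reactant at its lowest located minimum. The barrier of this step: 8.5 kcal/mol at B3LYP-D3(BJ)/def2-SVP; 10.2 kcal/mol at B3LYP-D3(BJ)/def2-TZVP; the move, +1.7 kcal/mol. The class's own record, 64 steps computed alike: a median move of +1.1 kcal/mol, eight of ten from +0.7 kcal/mol to +3.0 kcal/mol: this step lies inside that span. A median move of +1.1 kcal/mol is less than the scatter around it: the allowance counts for more than the median; for a next step computed alike expect the barrier at B3LYP-D3(BJ)/def2-TZVP within 1.9 kcal/mol of its barrier at B3LYP-D3(BJ)/def2-SVP plus the class's median: the sum lay that near in eight of ten or more of the steps counted. Taken as it is, this step's barrier at B3LYP-D3(BJ)/def2-SVP misses the one at B3LYP-D3(BJ)/def2-TZVP by 1.7 kcal/mol; with the median added it reads 9.6 kcal/mol and misses by 0.6 kcal/mol: within the allowance. This step is one of the 64 steps counted.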